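`C[C@H:7]1[CH:9]=[C:8](c2ccco2)[CH2:2][C:5](=O)[O:4]1`

C2-C5 and C7-O4 are the two bonds that break in `C[C@H:7]1[CH:9]=[C:8](c2ccco2)[CH2:2][C:5](=O)[O:4]1>>C/[CH:7]=[CH:9]\[C:8](c1ccco1)=[CH2:2].O=[C:5]=[O:4]`, and no pair of atoms that starts apart ends up joined. The step drawn here, read from left to right, is a retro-hetero-Diels-Alder loss of carbon dioxide from a 3,6-dihydro-2-pyranone to a diene.

The reactant is a cyclic ester with a six-membered ring: O4 is bonded to the carbonyl carbon C5, C5 to the methylene carbon C2, C2 to C8, C8 to C9 through the ring's double bond, C9 to C7, and C7 back to O4. C7 is a stereocentre, with a methyl group and one hydrogen as its substituents beyond the ring. C8 bears a furan ring, attached through the furan carbon next to the furan oxygen.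

Two molecules stand on the product side. One is carbon dioxide, made up of C5, O4 and the former carbonyl oxygen; there, O4-C5 rises to a double bond. The other is an open-chain diene with the carbon sequence C2, C8, C9, C7. In it, C2-C8 rises to a double bond, C9-C7 rises to a double bond, and C8-C9 drops to a single bond. C2 is now a terminal methylene carbon. C7 is no longer a stereocentre, and the methyl group on it is drawn cis to C8 across C9-C7.

All energies are electronic energies in the gas phase; a reaction energy is the difference between the separate, relaxed molecules of the two sides; the geometries come from B3LYP-D3(BJ)/def2-SVP and stay the same at both levels. At B3LYP-D3(BJ)/def2-SVP this step's reaction energy is 7.8 kcal/mol; at B3LYP-D3(BJ)/def2-TZVP it is 1.5 kcal/mol; that is a shift of -6.3 kcal/mol. For this class (492 counted steps), the median shift is -6.4 kcal/mol, with eight of ten between -7.1 kcal/mol and -5.9 kcal/mol; among those counted, this step lies inside that span. For a further step in this class, the reaction energy at B3LYP-D3(BJ)/def2-TZVP is estimated as the one at B3LYP-D3(BJ)/def2-SVP less 6.4 kcal/mol, allowing 0.7 kcal/mol, that span's farthest reach from its median; that margin is on the change of level alone. Applied to this step, the rule turns 7.8 kcal/mol into 1.4 kcal/mol (less 6.4 kcal/mol); the value computed at B3LYP-D3(BJ)/def2-TZVP is 1.5 kcal/mol, 0.1 kcal/mol away, inside the margin.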